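The bonds to be made and broken stand in `C[O:3][CH2:2][N:5]=[C:8]=N>>[H]/N=[C:8](/[N:5]=[CH2:2])[O:3]C`: O3-C8 has to be made and C2-O3 has to be broken, while N5-C8 and C2-N5 change their order. A class means here the same pattern of bonds that form, break or change their order, between the same elements; its members are steps of two public data sets, computed anew.

The reactant `C[O:3][CH2:2][N:5]=[C:8]=N` is a small open-chain carbodiimide. A methyl group sits on O3, and O3 is joined to the methylene carbon C2. C2 is joined to N5 by a single bond. N5 carries a double bond to the carbon C8, and C8 carries a second double bond to a terminal nitrogen that bears one hydrogen. As drawn, C8 has two nitrogens on it and no oxygen, and O3 stands three bonds away from C8 along the chain, with C2 and N5 between them. Beyond the four reacting atoms there are few other atoms to account for: the methyl group on O3, the two hydrogens on C2 and the terminal nitrogen with its hydrogen.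

In this step O3 passes with its methyl group from C2 to C8. C2-O3 breaks and O3-C8 forms, N5-C8 drops to a single bond, and C2-N5 rises to a double bond. At the saddle point the reacting atoms form a ring of four atoms, running O3, C2, N5, C8. The product `[H]/N=[C:8](/[N:5]=[CH2:2])[O:3]C` is new in two places: C2 is now a methylene end, doubly bonded to N5, and C8 now bears O3, N5 and the terminal nitrogen, the last by a double bond.

Barriers from the minimum at the reactant end of the path, in electronic energy, in the gas phase, on geometries optimised at B3LYP-D3(BJ)/def2-SVP. This step's barrier reads 58.3 kcal/mol at M06-2X/def2-TZVP and 53.8 kcal/mol at ωB97M-V/def2-TZVP, a move by -4.5 kcal/mol. Over 72 steps of the class, computed alike, that change has a median of -3.7 kcal/mol; its middle eight tenths run from -4.5 kcal/mol to -2.5 kcal/mol: this step lies at the lower edge of that span. For a next step of this class computed alike: add the class's median to the barrier at M06-2X/def2-TZVP and allow for 1.2 kcal/mol: in eight of ten or more of these steps the sum lay that near the barrier at ωB97M-V/def2-TZVP. On this step itself 58.3 kcal/mol with the median added gives 54.6 kcal/mol, 0.8 kcal/mol from the 53.8 kcal/mol at ωB97M-V/def2-TZVP: within that allowance; taken as it is, the barrier at M06-2X/def2-TZVP misses that at ωB97M-V/def2-TZVP by 4.5 kcal/mol; this step is one of the 72 steps counted.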